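Which groups sit on the reacting atoms of `C/[CH:4]=[CH:5]/[CH2:7][O:9][c:8]1cc[c:11](C(F)F)[cH:2][cH:6]1>>C[C@H:4]([CH:5]=[CH2:7])[C@@H:6]1[C:8](=[O:9])C=C[C:11](C(F)F)=[CH:2]1`? The chain carries a methyl group on C4, the outer end of its double bond, and C5 bears a hydrogen alone. C7 is a methylene end, tied through O9 to C8 of the benzene ring. C6 stands ortho to C8 and bears a hydrogen. The difluoromethyl group stands on C11, para to C8, with C2 between C11 and C6.

Which bonds must form and which must break? One new bond joins the chain to the ring: C6-C4 forms, and the methyl-bearing carbon of the chain ends up on the ring carbon next to C8. One bond is lost: O9-C7 breaks, and the chain parts from the oxygen.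

What becomes of the chain? C7-C5 rises to a double bond and C5-C4 drops to a single bond. C4 is now a saturated carbon that bears its methyl group, a hydrogen and a vinyl group made of C5 and C7, and it is attached to C6.

What becomes of the ring? It stays six-membered as drawn, but it is a benzene ring no longer. C8-O9 rises to a double bond, which makes C8 a ketone carbon. C6-C8 and C6-C2 each drop to a single bond, and C2-C11 rises to a double bond, with the difluoromethyl group on its C11 end. C6 keeps its hydrogen and is a saturated carbon in the product, a cyclohexadienone with neighbouring stereocentres at C4 and C6.

What shape do the reacting atoms take at the saddle point? In the optimised structure C4, C5, C7, O9, C8 and C6 form a six-membered ring in a boat shape, and C6-C2 and C2-C11 lie outside it.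

How high is the barrier to this step?

Energies are electronic, at B3LYP-D3(BJ)/def2-SVP; the barrier is counted from the minimum at the reactant end of the path; each number in a solvent rests on single points at the gas-phase geometries and is set against the gas phase; 0.5 kcal/mol or less counts as about the same. For this rearrangement of the ether the calculation finds a barrier of 35.2 kcal/mol in the gas phase.

In acetonitrile the conductor-like model lowers the barrier by 2.2 kcal/mol and SMD lowers it by 1.1 kcal/mol. In toluene the conductor-like model lowers the barrier by 1.2 kcal/mol and SMD lowers it by 0.2 kcal/mol: the second counts as about the same as in the gas phase. Of the two solvents in the conductor-like model, acetonitrile gives the lower barrier, by 1.0 kcal/mol.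

The charges are IAO charges. The labelled atoms are C4, C5 and C7 of the chain, O9, and C8, C6, C2 and C11 of the ring, and the bonds that change at them are C6-C4, O9-C7, C8-O9, C7-C5, C6-C8, C5-C4, C6-C2 and C2-C11. Signs aside, the labelled atoms bear 0.23 e more charge at the transition state than at the reactant end of the path. In every 100 steps computed alike whose labelled atoms bear over 0.10 e more charge, signs aside, at the transition state, acetonitrile in the conductor-like model lowers the barrier in 64, raises it in 16 and leaves it about the same in 20: this step belongs to the 64 with the lower barrier; in SMD acetonitrile lowers this step's barrier.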